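The bonds to be made and broken are read from the labelled atoms of `CO[C:2]1=[CH:9][C@@H:4](c2cccnc2)[C:6]1=O>>CO[C:2](/[CH:9]=[CH:4]/c1cccnc1)=[C:6]=O`: C6-C4 breaks, and every bond of the product joins atoms that are already joined in the reactant. The step drawn here, read from left to right, is an electrocyclic ring opening of a cyclobutenone to a vinylketene. On the left stands the cyclobutenone, a four-membered ring of C2, C9, C4 and C6 in that order, with a carbonyl oxygen on C6. On the right stands an open chain of the same four carbons, with C6 at one end, doubly bonded to its oxygen, and C4 at the other. C6-C2 rises to a double bond, which gives the ketene unit. C9-C4 also rises to a double bond. C2-C9 drops to a single bond. C2 carries a methoxy group through its oxygen, and C9 carries one hydrogen. C4 carries one hydrogen and a pyridine ring, attached through a ring carbon that is separated from the ring nitrogen by one further carbon. In the reactant C4 is a stereocentre with four different partners. In the product C4 is a doubly bonded carbon with three partners, and the drawing sets C2 and the pyridine ring trans across C9-C4. The geometries come from B3LYP-D3(BJ)/def2-SVP and stay the same at both levels; a reaction energy is the difference between the minima at the two ends of the path; electronic energies in the gas phase are used throughout. For this step the calculation gives a reaction energy of 6.7 kcal/mol at B3LYP-D3(BJ)/def2-SVP and of 4.6 kcal/mol at B3LYP-D3(BJ)/def2-TZVP: the reaction energy shifts by -2.1 kcal/mol. Over 127 counted steps of this class, the shift has its median at -1.7 kcal/mol; -2.2 kcal/mol to -1.0 kcal/mol holds eight of ten; among those counted, this step lies inside that span. As to a further step of the class, the reaction energy at B3LYP-D3(BJ)/def2-TZVP is estimated as the one at B3LYP-D3(BJ)/def2-SVP less 1.7 kcal/mol, allowing 0.7 kcal/mol, that span's farthest reach from its median; it is the shift's spread that the margin measures: how near either level comes to the true value is another matter. Applied to this step, the rule turns 6.7 kcal/mol into 5.0 kcal/mol (less 1.7 kcal/mol), where B3LYP-D3(BJ)/def2-TZVP gives 4.6 kcal/mol, a gap of 0.4 kcal/mol, inside the margin.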